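The bonds to be made and broken are read off the step as drawn, `C/[CH:5]=[C:4](\N)[CH3:7].[H]/[N:8]=[C:1](\C)N>>C[CH:5]([C:4](N)=[CH2:7])[C:1](C)(N)[NH2:8]`: C1-C5 and N8-H7 form, and C7-H7 breaks. By its class are meant the steps of two public data sets, computed anew, that share its pattern of bonds formed, broken and changed in order between the same elements. The enamine `C/[CH:5]=[C:4](/[CH3:7])N` is a chain of four carbons with its double bond between C4 and C5. C5 bears one hydrogen and a methyl group. C4 bears an amino group and the methyl carbon C7, and H7 is one of the three hydrogens on C7. The amidine `[H]/[N:8]=[C:1](\C)N` has a double bond between C1 and N8. C1 bears a methyl group and an amino group, and N8 bears one hydrogen. The two molecules are joined through the new carbon-carbon bond C1-C5, which links the alkene carbon C5 of the enamine to the central carbon C1 of the amidine. H7 leaves C7 and ends on N8. In the same step, C4-C5 drops to a single bond, C7-C4 rises to a double bond, and C1-N8 drops to a single bond. At the saddle point the reacting atoms C1, C5, C4, C7, H7 and N8 form a ring of six atoms. The product `[CH2:7]=[C:4](N)[CH:5](C)[C:1](C)(N)[NH2:8]` is an open chain with C1-C5 as its new link. C5 now bears a methyl group, one hydrogen, C4 and C1. C1 now carries its methyl group and two amino groups, one of them built on N8, which bears two hydrogens. C7 is now a methylene end on C4, and C4 retains its amino group.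

Electronic energies in the gas phase, barriers from the separated molecules; both levels on geometries from B3LYP-D3(BJ)/def2-SVP. From B3LYP/def2-SVP to B3LYP-D3(BJ)/def2-SVP this step's barrier goes from 37.3 kcal/mol to 27.7 kcal/mol: by -9.6 kcal/mol. For that change the class's median is -6.9 kcal/mol over 52 steps computed alike; eight of ten lie between -8.7 kcal/mol and -5.7 kcal/mol; this step lies under the lower end of that span. For a next step of this class computed alike: add the class's median to the barrier at B3LYP/def2-SVP and allow for 1.8 kcal/mol: in eight of ten or more of these steps the sum lay that near the barrier at B3LYP-D3(BJ)/def2-SVP. For this step the sum is 30.4 kcal/mol and the barrier at B3LYP-D3(BJ)/def2-SVP 27.7 kcal/mol: 2.7 kcal/mol apart, outside the allowance; with nothing added the two barriers lie 9.6 kcal/mol apart; this step is one of the 52 steps counted.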